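`C[C:6](=O)/[N+:5]([O-:7])=[N:1]/N>>C[C:6](=O)[N:1](N)[N:5]=[O:7]` Which has come furthest in its change of bond order at the transition state: the bond between the acetyl carbonyl carbon and the oxide-bearing nitrogen, or the new bond between that carbon and the neighbouring nitrogen that holds the amino group? The reactant is drawn as an acetyl group on the positively charged nitrogen of a nitrogen-nitrogen double bond, and the product as an acetyl hydrazine with a nitroso group. The acetyl group changes its place from one nitrogen to the next: N1-C6 forms and C6-N5 breaks.

The Wiberg bond orders (IAO basis, at B3LYP-D3(BJ)/def2-SVP) of the bonds that change (besides N1-N5, which goes from double to single in the drawing), each at the reactant end of the path, at the transition state and at the product end: N1-C6 0.01, 0.36, 1.04; C6-N5 0.87, 0.38, 0.01; N5-O7 1.28, 1.48, 1.66. C6 is the carbonyl carbon of the acetyl group, bonded to the methyl group and to the carbonyl oxygen on both sides of the drawing; at the transition state C6-N5, which breaks, has gone through 57% of its change in bond order, the most among the bonds that form or break, and N1-C6, which forms, through 34%, the least. A synchronicity of 1 would mean that the bonds that form or break (N1-C6 and C6-N5) have all gone through the same share of their change in bond order at the transition state; it is 0.75, and the bonds that only change their order are not counted in it.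

Again reactant end, transition state, product end of the path: the labelled atoms' IAO charges, at B3LYP-D3(BJ)/def2-SVP, in e: O7 -0.49, -0.41, -0.34; N5 0.28, 0.13, 0.10; C6 0.44, 0.45, 0.44; N1 -0.14, -0.10, 0.05. N5 is the nitrogen drawn with the positive formal charge in the reactant, next to the oxide oxygen O7, and it is the nitroso nitrogen of the product; among the labelled atoms N5 has become more negative by 0.15 e on the way to the transition state, more than any other. Of the whole shift in charge on the labelled atoms about half lies before the transition state. Reactant end of the path, transition state, product end: in that order, the sum of the listed Wiberg orders of the changing bonds that end at one atom: N5 (C6-N5 and N5-O7): 2.15, 1.86, 1.67, the transition state's neither the lowest nor the highest of the three by as much as 0.10.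

For the passage of the acetyl group from N5 to N1, the calculation gives a barrier in electronic energy above the minimum at the reactant end of the path at ωB97M-V/def2-TZVP//B3LYP-D3(BJ)/def2-SVP in the gas phase that comes to 30.2 kcal/mol.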